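Here is the step on the board: `C[Si:9](C)(C)[C@@H:4]1[CH:7]=[CH:3][CH:6]=[C:8]1C1CC1>>C[Si:9](C)(C)[C@H:7]1[CH:4]=[C:8](C2CC2)[CH:6]=[CH:3]1`. On the left, the trimethylsilyl group sits on C4, which also carries a hydrogen, and the cyclopropyl group sits on the neighbouring ring carbon, C8. The other ring neighbour of C4 is C7, a carbon with one hydrogen. On the right, the silicon sits on C7, and the cyclopropyl group stays on C8. So Si9-C7 forms and Si9-C4 breaks. In the ring, C4-C8 rises to a double bond and C3-C6 rises to a double bond, while C7-C3 drops to a single bond and C6-C8 drops to a single bond.

As drawn, from left to right, this step is a [1,5]-sigmatropic shift of a silyl group around a cyclopentadiene ring.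

We have one set of geometries to work from: the saddle point and the minima on both sides were optimised at B3LYP-D3(BJ)/def2-SVP in the gas phase. Every other level on our board is a single point on those geometries. What does the barrier of this step come to, and what does the reaction energy come to? And how far do those numbers differ from one level to the next?

What follows is electronic energy at B3LYP-D3(BJ)/def2-SVP in the gas phase wherever nothing else is named, with each barrier counted from the reactant at its lowest located minimum. The calculation finds a barrier of 15.8 kcal/mol in electronic energy above the reactant at its lowest located minimum at B3LYP-D3(BJ)/def2-SVP in the gas phase. For the reaction as a whole we write down a 1.1 kcal/mol reaction energy in electronic energy between the separate, relaxed molecules of the two sides at B3LYP-D3(BJ)/def2-SVP in the gas phase.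

Let us first swap the basis set and leave the rest of the level's name alone. What comes out for the barrier and for the two sides? The board now carries a barrier of 15.7 kcal/mol in electronic energy above the reactant at its lowest located minimum at B3LYP-D3(BJ)/6-31G(d)//B3LYP-D3(BJ)/def2-SVP in the gas phase, along with a 0.9 kcal/mol reaction energy in electronic energy between the separate, relaxed molecules of the two sides at B3LYP-D3(BJ)/6-31G(d)//B3LYP-D3(BJ)/def2-SVP in the gas phase. Going from B3LYP-D3(BJ)/def2-SVP to B3LYP-D3(BJ)/6-31G(d)//B3LYP-D3(BJ)/def2-SVP, in electronic energy in the gas phase, moves the barrier, counted from the reactant at its lowest located minimum, by 0.1 kcal/mol, which counts as about the same.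

Now we try a third basis set, again under the same functional. Here the calculation has a barrier of 16.0 kcal/mol in electronic energy above the reactant at its lowest located minimum at B3LYP-D3(BJ)/def2-TZVP//B3LYP-D3(BJ)/def2-SVP in the gas phase, with a 0.7 kcal/mol reaction energy in electronic energy between the separate, relaxed molecules of the two sides at B3LYP-D3(BJ)/def2-TZVP//B3LYP-D3(BJ)/def2-SVP in the gas phase. Going from B3LYP-D3(BJ)/def2-SVP to B3LYP-D3(BJ)/def2-TZVP//B3LYP-D3(BJ)/def2-SVP, in electronic energy in the gas phase, moves the barrier, counted from the reactant at its lowest located minimum, by 0.2 kcal/mol, which counts as about the same.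

Next we return to the second basis set and take the dispersion correction out of the name of the level. What stands on the board then? We note a barrier of 15.8 kcal/mol in electronic energy above the reactant at its lowest located minimum at B3LYP/6-31G(d)//B3LYP-D3(BJ)/def2-SVP in the gas phase and a -0.6 kcal/mol reaction energy in electronic energy between the separate, relaxed molecules of the two sides at B3LYP/6-31G(d)//B3LYP-D3(BJ)/def2-SVP in the gas phase. Going from B3LYP-D3(BJ)/def2-SVP to B3LYP/6-31G(d)//B3LYP-D3(BJ)/def2-SVP, in electronic energy in the gas phase, moves the barrier, counted from the reactant at its lowest located minimum, by 0.0 kcal/mol, which counts as about the same.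

Now comes a different functional altogether, first on the basis set we started with. It brings a barrier of 15.9 kcal/mol in electronic energy above the reactant at its lowest located minimum at ωB97X-D/def2-SVP//B3LYP-D3(BJ)/def2-SVP in the gas phase and a 1.0 kcal/mol reaction energy in electronic energy between the separate, relaxed molecules of the two sides at ωB97X-D/def2-SVP//B3LYP-D3(BJ)/def2-SVP in the gas phase. Going from B3LYP-D3(BJ)/def2-SVP to ωB97X-D/def2-SVP//B3LYP-D3(BJ)/def2-SVP, in electronic energy in the gas phase, moves the barrier, counted from the reactant at its lowest located minimum, by 0.2 kcal/mol, which counts as about the same.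

The last entry pairs that functional with the third basis set. That pairing has a barrier of 15.7 kcal/mol in electronic energy above the reactant at its lowest located minimum at ωB97X-D/def2-TZVP//B3LYP-D3(BJ)/def2-SVP in the gas phase and a 0.8 kcal/mol reaction energy in electronic energy between the separate, relaxed molecules of the two sides at ωB97X-D/def2-TZVP//B3LYP-D3(BJ)/def2-SVP in the gas phase. Going from B3LYP-D3(BJ)/def2-SVP to ωB97X-D/def2-TZVP//B3LYP-D3(BJ)/def2-SVP, in electronic energy in the gas phase, moves the barrier, counted from the reactant at its lowest located minimum, by 0.0 kcal/mol, which counts as about the same.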